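Student: How far is the reaction energy of this step corrected, and where do I begin?

Tutor: Begin with the step as drawn: `N#CC[C@@H:8]1[CH:5]=[CH:7][CH2:6][N:3]=[N:9]1>>N#CC/[CH:8]=[CH:5]\[CH:7]=[CH2:6].[N:3]#[N:9]`.

The step drawn here, read from left to right, is a retro-Diels-Alder loss of dinitrogen from a 3,6-dihydropyridazine to a diene.

The reactant `N#CC[C@@H:8]1[CH:5]=[CH:7][CH2:6][N:3]=[N:9]1` is a six-membered ring of four carbons and two nitrogens. C8 and C6 are the two ring carbons bonded to nitrogen. C8 bears one hydrogen and a side chain, a methylene carrying the cyano group, and it is a stereocentre as drawn. C6 is a ring methylene with two hydrogens. N9 sits on C8 and N3 on C6, with a double bond between the two nitrogens, and the ring's other double bond joins C5 and C7. The product side holds two molecules: the diene `[CH2:6]=[CH:7]/[CH:5]=[CH:8]\CC#N`, an open chain, and dinitrogen `[N:3]#[N:9]`. Two bonds break: C8-N9 and C6-N3. C8-C5 rises to a double bond, drawn cis, and C7-C6 rises to a double bond, while C5-C7 drops to a single bond. N3-N9 rises to a triple bond. C6 is the methylene end of the diene, and the diene has no stereocentre at C8.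

The level is B3LYP-D3(BJ)/def2-SVP in the gas phase, for geometries and harmonic frequencies too; the two reaction energies told here are taken between the separate, relaxed molecules of the two sides, as the product side's energy less the reactant side's; the class is one in which one molecule becomes two. This step's reaction energy is -31.2 kcal/mol in electronic energy and -35.5 kcal/mol with zero-point energy: a correction of -4.3 kcal/mol. Every vibration keeps some energy even at absolute zero, its zero-point energy; where one molecule splits, some of its vibrations turn into translation and rotation of the two parts, which takes from the product side's zero-point energy. Class aside, over 8,144 computed steps in which one molecule becomes two, none larger than 24 non-hydrogen atoms, the correction has a median of -3.8 kcal/mol, and four in five lie between -5.0 kcal/mol and -2.4 kcal/mol; without a class to go by, the estimate is the electronic reaction energy less 3.8 kcal/mol, give or take 1.4 kcal/mol. For the 345 steps counted in this class alone the correction has a median of -4.0 kcal/mol and spans -4.3 kcal/mol to -3.7 kcal/mol in four cases of five; this step lies at the lower end of that range. To estimate the reaction energy with zero-point energy of a further step of this class, take 4.0 kcal/mol off its electronic reaction energy and allow 0.3 kcal/mol (how far that range reaches from its median); a margin here is on the correction alone, not on the reaction energy's own accuracy. The coarser rule, worked on this step, gives -35.0 kcal/mol where the calculation has -35.5 kcal/mol: 0.5 kcal/mol apart, inside the coarser rule's margin of 1.4 kcal/mol. With the class known, -31.2 kcal/mol less 4.0 kcal/mol comes to -35.2 kcal/mol, which leaves 0.3 kcal/mol to the computed -35.5 kcal/mol, inside the class's margin of 0.3 kcal/mol; on this step the class's rule is the closer of the two. With the geometries unchanged, a better level, ωB97M-V/def2-TZVP, gives this step an electronic reaction energy of -36.2 kcal/mol.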